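`[CH:9]#[N+:1][S-:2].CO[C:5]#[CH:4]>>CO[c:5]1[cH:9][n:1][s:2][cH:4]1`

`[CH:9]#[N+:1][S-:2].C[C:5]#[CH:4]>>C[c:5]1[cH:9][n:1][s:2][cH:4]1`

As drawn, from left to right, either reaction is a 1,3-dipolar cycloaddition of a nitrile sulfide to an alkyne.

The one change between the two structures is the group on C5 of the alkyne: a methoxy group in the methoxy member, a methyl group in the methyl member. Both members use the same nitrile sulfide, with its atoms joined in the order C9, N1, S2. It has a hydrogen on C9, a triple bond C9-N1, a positive charge on N1 and a negative charge on S2. Each alkyne has a triple bond C5-C4, with a hydrogen on C4. In both members, two bonds form, C9-C5 and S2-C4, and no bond breaks as drawn. The changed group therefore sits directly on a reacting atom, C5, which is one end of the new bond C9-C5. Each product is an isothiazole, a five-membered ring running C5, C9, N1, S2, C4, with the methoxy or methyl group on C5.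

At 1.0 kcal/mol or less a gap counts as too close to call; the two barriers have the same kind of zero: the separated molecules; each structure is optimised at B3LYP-D3(BJ)/def2-SVP, and the harmonic frequencies are computed on it at the same level; all barriers here come from one level, B3LYP-D3(BJ)/def2-SVP, in the gas phase; a free energy here means 298.15 K and an ideal gas at 1 atm for every molecule; from two separated molecules a barrier in free energy also counts the free motion that is lost when the two move as one at the saddle point, which the electronic energy leaves out.

The methoxy member's barrier stands at 6.5 kcal/mol and the methyl member's at 8.3 kcal/mol in electronic energy; the methoxy member's is the lower by 1.8 kcal/mol.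

In free energy one finds a barrier of 17.3 kcal/mol for the methoxy member and of 18.7 kcal/mol for the methyl member; between the two lies a gap of 1.4 kcal/mol, the methoxy member being the lower.

Going from electronic energy to free energy, the barrier of the methoxy member moves by +10.8 kcal/mol, that of the methyl member by +10.4 kcal/mol; taken as the methyl member's barrier less the methoxy member's, the gap is +1.8 kcal/mol in electronic energy and +1.4 kcal/mol in free energy, a move of 0.4 kcal/mol.

For the 343 pairs counted in this class, which 273 reactions make up, barriers move by 11.8 kcal/mol in the median, gaps by 0.4 kcal/mol, each taken without its sign; in eight of ten pairs the gap moves by 1.0 kcal/mol at most; among the 116 pairs with a called gap in electronic energy the order is the same in free energy for 84, the other way round for none and too close to call for 32; the count takes in this pair too.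

When a further pair of the class is taken up, what the gap is in electronic energy serves as the estimate in free energy, and eight of ten stay within 1.0 kcal/mol of that; the barriers themselves move at least twice as far: 11.8 kcal/mol in the median against 0.4 kcal/mol; what is counted is what the change of the kind of energy does to a pair's gap, not the error of the harmonic treatment.

With 0.4 kcal/mol, the move of this pair's gap lies within the allowance of 1.0 kcal/mol; the order of the two holds, with the methoxy member the lower in electronic energy as in free energy.

How often such an estimate holds was counted on some computed cases of the class; for further cases it may hold less often.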